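In `CC(C)=[C:1]=[O:7]` the central carbon C1 carries the oxygen O7 and is double-bonded to a carbon with two methyl groups. In `CS[CH:5]=[C:9]=O` the terminal carbon C5 carries a hydrogen and a methylthio group, and it is double-bonded to the central carbon C9, which carries the second oxygen of the pair. The drawn product `CS[C@@H:5]1[C:9](=O)[O:7][C:1]1=C(C)C` holds a four-membered ring. Read round that ring, C5 is bonded to C1, C1 to O7, O7 to C9, and C9 back to C5, so the ring has three carbons and one oxygen. Two bonds form: C5-C1 and C9-O7. The C5-C9 bond drops to a single bond, and the C1-O7 bond drops to a single bond. Outside the ring, C1 keeps a double bond to the carbon with the two methyl groups, C9 keeps a double bond to the second oxygen, and the methylthio group stays on C5.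

The step drawn here, read from left to right, is a [2+2] cycloaddition of two ketenes to a 4-alkylidene beta-lactone (the diketene type).

From these structures one would expect the two new bonds to form unevenly. The forecaster reasoned, mistakenly, that the sulfur lone pair would push electron density onto C5 and make it a better nucleophile; any such donation goes toward the far carbon, C9, and it is the oxygen on C9 that makes C5 nucleophilic. The central carbon C1 should be the electrophilic site. The two methyl groups should temper that character slightly. The natural opening event should then be C5 reaching toward C1, and O7 should swing toward C9 only after that contact. The forecaster pictured negative charge collecting on O7 and positive charge, supported by sulfur, around C9 and C5. The forecaster expected this unevenness to be strong enough for a path in two stages, with the C9-O7 bond forming on the downhill side of a single transition state. The forecaster reasoned that the C5-C1 bond would govern the transition state and that this point would stand at a central position on the path. The forecaster judged that the sulfur group on C5 would help the barrier and that the methyl groups on the carbon next to C1 would hinder it.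

Two conventions apply to everything that comes next. The level is B3LYP-D3(BJ)/def2-SVP in the gas phase and the energies are given in electronic energy, unless something else is named; a barrier is counted from the complex of the two partners. Bond orders are Wiberg bond orders in the IAO basis and charges are IAO charges.

Where on the path does the highest point lie? The transition state comes at 37% of the stretch of the path in which the bonds change. The two contacts of the ring-to-be are the thing to look at there, and at 37% of the stretch of the path in which the bonds change the electronic energy at B3LYP-D3(BJ)/def2-SVP in the gas phase is 24.5 kcal/mol above the complex of the two partners, with C5-C1 at 2.02 Å (bond order 0.39), C9-O7 at 2.12 Å (0.21). How high is this saddle point? The climb to it comes out as a 24.5 kcal/mol barrier in electronic energy above the complex of the two partners at B3LYP-D3(BJ)/def2-SVP in the gas phase. Beside it stands a 26.3 kcal/mol barrier in electronic energy above the complex of the two partners at ωB97M-V/def2-TZVP//B3LYP-D3(BJ)/def2-SVP in the gas phase. The blind forecast of 16.0 kcal/mol for the barrier in electronic energy above the complex of the two partners at B3LYP-D3(BJ)/def2-SVP in the gas phase was 8.5 kcal/mol too low. As to the place of the saddle point on the path, the blind forecast that the transition state would be central does not hold: judged by how far the bond changes have come, the transition state is early.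

Do the two new bonds change together or one after the other? C5-C1 is further along than C9-O7 at the transition state. Over the stretch as a whole, C5-C1 is half changed at 43% of the stretch of the path in which the bonds change. On the oxygen side, C9-O7 is half changed at 61% of that stretch. The blind forecast that C5-C1 would change before C9-O7 along the path has the numbers leaning for it: they put C5-C1 ahead, though not by enough on every measure for a firm call. For the profile as a whole, the forecast that the path would run in two stages does not hold: the path runs in one stage.

What remains to be seen is the ring near the close of the stretch, with the same two contacts in view. Here, at 98% of the stretch of the path in which the bonds change the electronic energy at B3LYP-D3(BJ)/def2-SVP in the gas phase is 13.7 kcal/mol below the complex of the two partners, with C5-C1 at 1.55 Å (bond order 0.94), C9-O7 at 1.42 Å (0.94). The point at 98% of that stretch is not the path's end: its energy stands 14.0 kcal/mol above the minimum at the product end of the path. The whole step carries a -27.7 kcal/mol reaction energy in electronic energy between the minima at the two ends of the path at B3LYP-D3(BJ)/def2-SVP in the gas phase.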